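`C/[N+:3]([O-:6])=[CH:7]/C1CC1.FC(F)(F)C[C:5]#[CH:4]>>C[N:3]1[O:6][CH:4]=[C:5](CC(F)(F)F)[C@H:7]1C1CC1`

`C/[N+:3]([O-:6])=[CH:7]/C1CC1.FC(F)C[C:5]#[CH:4]>>C[N:3]1[O:6][CH:4]=[C:5](CC(F)F)[C@H:7]1C1CC1`

Taken from left to right as drawn, the one reaction is a 1,3-dipolar cycloaddition of a nitrone to an alkyne and so is the other.

The trifluoromethyl member and the difluoromethyl member both start from the same nitrone: N3 carries a methyl group and a positive charge, O6 a negative charge, and C7, double-bonded to N3, carries a cyclopropyl ring and one hydrogen. The second molecule on the left-hand side is in each case a terminal alkyne, with C4 as the end carbon bearing hydrogen and C5 as the inner carbon. On the right-hand side each member has a single molecule, with a ring of five atoms running N3, O6, C4, C5, C7. That ring has two bonds that the left-hand side lacks: C7-C5 and O6-C4. No bond is gone altogether. C7-N3 drops to a single bond, and C5-C4, a triple bond on the left, is a double bond on the right. The two charges are gone as well. The one group that is changed is trifluoromethyl in the trifluoromethyl member and difluoromethyl in the difluoromethyl member. On the left it hangs from C5 through a methylene carbon, so it sits one atom away from C5 and on none of the atoms whose bonds change. On the right C5 is a ring carbon, and it holds the same methylene carbon with the group beyond it.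

Structures are not part of the comparison: reactants and products are those optimised at B3LYP-D3(BJ)/def2-SVP for both levels; neither the kind of energy nor the medium changes: each number is an electronic reaction energy in the gas phase; one definition serves both members: right-hand side less left-hand side, taken between the separate, relaxed molecules of the two sides; lower means further towards the negative; at 1.0 kcal/mol or less apart, two reaction energies are too close to call.

At B3LYP-D3(BJ)/def2-SVP the reaction energy of the trifluoromethyl member is -51.8 kcal/mol and that of the difluoromethyl member -50.9 kcal/mol: a difference of 0.9 kcal/mol, too close to call.

At ωB97M-V/def2-TZVP, -51.4 kcal/mol is computed as the reaction energy of the trifluoromethyl member, -50.3 kcal/mol as that of the difluoromethyl member; the two differ by 1.1 kcal/mol, with the trifluoromethyl member the lower.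

Subtracting the trifluoromethyl member's reaction energy from the difluoromethyl member's gives the energy of a formal exchange: the difluoromethyl member's reaction forwards, the trifluoromethyl member's backwards.

From B3LYP-D3(BJ)/def2-SVP to ωB97M-V/def2-TZVP, +0.4 kcal/mol is the shift of the trifluoromethyl member's reaction energy and +0.6 kcal/mol that of the difluoromethyl member's; the difference reads +0.9 kcal/mol at B3LYP-D3(BJ)/def2-SVP and +1.1 kcal/mol at ωB97M-V/def2-TZVP and so changes by 0.2 kcal/mol.

For 293 pairs from 297 reactions of the class, this change of level shifts a reaction energy by 0.9 kcal/mol and the difference within a pair by 0.7 kcal/mol, median sizes; in eight pairs out of ten the difference changes by at most 1.9 kcal/mol; a lower member can be named at B3LYP-D3(BJ)/def2-SVP in 188 pairs: at ωB97M-V/def2-TZVP the same member is lower in 174, the other in none, and the call is too close in 14; this pair was itself counted.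

For one more pair from the class, the difference at ωB97M-V/def2-TZVP can be put equal to the one at B3LYP-D3(BJ)/def2-SVP, a rule that is off by 1.9 kcal/mol or less eight times out of ten; the ranking is kept in 174 of 188 ranked pairs; single reaction energies are shifted more, but less than twice as much: 0.9 kcal/mol against 0.7 kcal/mol in the median; whether either level is right in itself, these counts do not say.

Carried over unchanged, this pair's difference would be off by 0.2 kcal/mol, within the 1.9 kcal/mol allowed; at B3LYP-D3(BJ)/def2-SVP no lower member can be named, while at ωB97M-V/def2-TZVP the trifluoromethyl member lies lower.

How often such an estimate holds was counted on some computed cases of the class; for further cases it may hold less often.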